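Start with what sits where. The azide `COC[N:7]=[N+:6]=[N-:9]` is a chain of three nitrogens: N7 carries the methoxymethyl group, N6 in the middle has the formal plus, and N9 at the end has the formal minus and no substituent. The methoxymethyl group reaches N7 through its methylene carbon, and its one oxygen stands a bond further out. The alkyne `COC(OC)[C:3]#[CH:8]` has the dimethyl acetal on C3, with two oxygens on the carbon next to C3, and C8 carries a hydrogen. Each molecule therefore brings one reacting atom with a group on it and one without.

Two bonds form whichever way the molecules meet, and each drawn product has a five-membered ring of N7, N6, N9, C3 and C8. C3-C8 is a triple bond in the alkyne and a ring bond in both products. The groups stay outside the ring as substituents. So the whole question is orientation. On the substituted carbon at terminal nitrogen path, N7-C8 and N9-C3 form, giving `COC[n:7]1[cH:8][c:3](C(OC)OC)[n:9][n:6]1`. On the substituted carbon at substituted nitrogen path, N7-C3 and N9-C8 form, giving `COC[n:7]1[n:6][n:9][cH:8][c:3]1C(OC)OC`. In `COC[n:7]1[n:6][n:9][cH:8][c:3]1C(OC)OC` the two groups stand on adjacent ring atoms, N7 and C3. In `COC[n:7]1[cH:8][c:3](C(OC)OC)[n:9][n:6]1` C3 is bonded to N9, and C8, with its hydrogen, is bonded to N7.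

From the structures alone the forecaster mistook N9 for the nucleophilic end of the azide, which is in fact the substituted nitrogen, N7. The forecaster reasoned that the acetal oxygens would pull electron density away from C3, and it reasoned, probably mistakenly, that C3 would then be the electrophilic alkyne carbon, which is more likely C8. On those premises the forecaster thought that pairing N9 with C3 would be the electronically matched arrangement. It also expected that the two groups would have to sit close together where N7 meets C3. The forecaster expected that the substituted carbon at terminal nitrogen path would have the lower barrier. The forecaster judged that the acetal would direct only weakly, and it guessed a gap to match.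

The setting, unless another is named: electronic energy, ωB97M-V/def2-TZVP//B3LYP-D3(BJ)/def2-SVP, the gas phase, with a barrier measured from the separated molecules. On the ordering of the two paths, the blind forecast that the substituted carbon at terminal nitrogen path would have the lower barrier does not hold: the barrier in electronic energy above the separated molecules at ωB97M-V/def2-TZVP//B3LYP-D3(BJ)/def2-SVP in the gas phase on the substituted carbon at terminal nitrogen path, 18.2 kcal/mol, is higher than that on the substituted carbon at substituted nitrogen path, 16.6 kcal/mol. The blind forecast of 1.8 kcal/mol for the gap by which the substituted carbon at terminal nitrogen path would lie below the other, both barriers taken in electronic energy above the separated molecules at ωB97M-V/def2-TZVP//B3LYP-D3(BJ)/def2-SVP in the gas phase, came out 3.4 kcal/mol too large.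

Now the two saddle points, one at a time, bond by bond. By bond order is meant the Wiberg bond order in the IAO basis, at B3LYP-D3(BJ)/def2-SVP. The saddle point with the acetal carbon facing N9 shows N7-C8 at 2.17 Å and N9-C3 at 2.19 Å at the transition state of the substituted carbon at terminal nitrogen path. N7-C8 and N9-C3 are about equally far along at the transition state of the substituted carbon at terminal nitrogen path. On the other path the reacting atoms form a ring of five atoms, and the saddle point shows N7-C3 at 2.19 Å and N9-C8 at 2.16 Å at the transition state of the substituted carbon at substituted nitrogen path. At the transition state of the substituted carbon at substituted nitrogen path, N9-C8 and N7-C3 are about equally far along. Placing both along their paths, the transition state is early in both paths. Side by side, the two paths are about the same in the mean share of their change in bond order that the two forming bonds have made and the synchronicity, all at the transition state.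

Next, the two products, each reached from the same pair of molecules. For these, the reaction energy in electronic energy between the separate, relaxed molecules of the two sides at ωB97M-V/def2-TZVP//B3LYP-D3(BJ)/def2-SVP in the gas phase on the substituted carbon at terminal nitrogen path, -76.8 kcal/mol, and that on the substituted carbon at substituted nitrogen path, -77.0 kcal/mol, are about the same.

Back to the saddle points for the verdict: the barrier in electronic energy above the separated molecules at ωB97M-V/def2-TZVP//B3LYP-D3(BJ)/def2-SVP in the gas phase of the substituted carbon at substituted nitrogen path lies 1.6 kcal/mol below that of the substituted carbon at terminal nitrogen path. The substituted carbon at substituted nitrogen path is favoured over the substituted carbon at terminal nitrogen path, of the paths computed. Last check, with the method that supplied the geometries: the barrier in electronic energy above the separated molecules at B3LYP-D3(BJ)/def2-SVP in the gas phase on the substituted carbon at substituted nitrogen path, 10.2 kcal/mol, is lower than that on the substituted carbon at terminal nitrogen path, 12.7 kcal/mol.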